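Question: in the step `COC(=O)[c:8]1oc(=O)[cH:1][cH:5][cH:2]1.CO[C:7]#[C:6]C>>COC(=O)[C@@:8]12OC(=O)[C@@H:1]([CH:5]=[CH:2]1)[C:6](C)=[C:7]2OC`, which bonds are made and broken, and what does the count of molecules on the two sides say of the step's energy?

The step drawn here, read from left to right, is a Diels-Alder reaction of a 2-pyrone with an alkyne.

Answer: two bonds have to be made, C1-C6 and C8-C7, and no pair of atoms joined on the left is parted on the right. The other changes are changes of bond order. C2-C8 and C1-C5 each drop to a single bond, C5-C2 rises to a double bond, and the triple bond C6-C7 becomes a double bond.

The left side holds two molecules. The first is a six-membered lactone, with one oxygen and one carbonyl carbon in its ring, and its diene runs from C8 through C2 and C5 to C1, with C8 and C1 as the two ends. The second is an open-chain alkyne, whose two reacting atoms are C6 and C7.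

The right side holds one molecule, a bicyclic lactone. Its two bridgeheads are C8 and C1, and three bridges of two atoms each span them: the lactone's oxygen and carbonyl carbon, C2 and C5, and C6 and C7.

At the reacting atoms, C8 bears the methyl ester group and C1 a hydrogen, while C7 bears the methoxy group and C6 a methyl group. The product is drawn with a defined configuration at C8 and at C1.

The class is one in which two molecules become one; for both reaction energies the reactant side's energy is taken off the product side's: a difference between the separate, relaxed molecules of the two sides; geometries, harmonic frequencies and energies are all computed at B3LYP-D3(BJ)/def2-SVP in the gas phase.

For this step the calculation gives a reaction energy of -39.5 kcal/mol in electronic energy and of -36.1 kcal/mol with zero-point energy: its correction is +3.4 kcal/mol.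

Zero-point energy is what vibrations hold even at absolute zero; where two molecules join, part of their translation and rotation turns into new vibrations, which add to the product side's zero-point energy.

Over 22,029 computed steps of every class in which two molecules become one (up to 28 non-hydrogen atoms), the median correction is +4.5 kcal/mol, four in five from +3.4 kcal/mol to +5.6 kcal/mol; for a similar step of a class not counted here: add 4.5 kcal/mol to its electronic reaction energy; margin 1.1 kcal/mol. That count is mostly of cycloadditions, though, and a whole class of any kind can lie outside its margin.

Narrowed to this class (389 counted steps) the median correction is +4.1 kcal/mol and four in five fall between +3.7 kcal/mol and +4.6 kcal/mol; the step told here stands under that range.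

The finer rule puts the reaction energy with zero-point energy of a further step of the class at its electronic reaction energy plus 4.1 kcal/mol, margin 0.5 kcal/mol, that range's farthest reach from its median; both margins are on the correction between the two kinds of energy, neither on the level's own error.

Here the rule by the count of molecules yields -35.0 kcal/mol and the calculation -36.1 kcal/mol: a gap of 1.1 kcal/mol, inside that rule's margin of 1.1 kcal/mol.

The class's rule, worked likewise: -39.5 kcal/mol plus 4.1 kcal/mol gives -35.4 kcal/mol, 0.7 kcal/mol from the computed -36.1 kcal/mol, outside the class's margin of 0.5 kcal/mol; of the two the class's rule lands nearer.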